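Look at which groups sit on and next to the reacting atoms as you read this reaction: `C[CH:1]=O.[H]/N=[C:4](/N)[N:6](C)N>>C[NH:6]N.[H]/N=[C:4](/N)[C:1](C)=O`. Sorted by what happens to the bonds, this step stands with steps that start from two molecules, from a public data set, recomputed at one level, in which likewise a carbon-carbon bond forms, a hydrogen-nitrogen bond forms, a carbon-hydrogen bond breaks and a carbon-nitrogen bond breaks. Membership goes by the changing bonds and by which of them share an atom, not by what else the molecules bear; the largest member has 10 non-hydrogen atoms.

What do you have on the left? One molecule is acetaldehyde, `C[CH:1]=O`: its carbonyl carbon C1 bears a methyl group, a doubly bonded oxygen and the hydrogen H1. The other molecule is `[H]/N=[C:4](/N)[N:6](C)N`. Its carbon C4 bears an imine nitrogen with its hydrogen, an amino group and the nitrogen N6. And what sits on N6? You find a methyl group and a second amino group there, and N6 carries no hydrogen of its own. Now, which bonds change? On the aldehyde, C1-H1 breaks. On the other molecule, N6-C4 breaks. Between the two molecules, C4-C1 forms and N6-H1 forms. What do these four bonds share at the saddle point? The reacting atoms C1, H1, N6 and C4 form a ring of four atoms there. And what is new on the right? In `C[NH:6]N`, N6 now bears the former H1, and in `[H]/N=[C:4](/N)[C:1](C)=O`, C4 now bears C1, the carbon of an acetyl group.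

B3LYP-D3(BJ)/def2-SVP, gas phase, for energies, geometries and harmonic frequencies alike; in this class two molecules meet at the saddle point, and both barriers count from the separated molecules. The energy that vibrations keep at absolute zero, the zero-point energy, differs between starting point and saddle point: that difference is added to the electronic barrier. With zero-point energy the barrier of this step reads 65.8 kcal/mol, in electronic energy 66.2 kcal/mol: they differ by the correction, -0.4 kcal/mol. Over 130 counted steps of the class: a median correction of -1.6 kcal/mol, -2.6 kcal/mol to -0.4 kcal/mol for four in five; this step's correction lies at the upper end of that range. A margin of 1.2 kcal/mol around the electronic barrier less 1.6 kcal/mol took in at least four in five of these steps: keep it for a further step. Here: 66.2 kcal/mol less 1.6 kcal/mol leaves 64.6 kcal/mol, against 65.8 kcal/mol computed: 1.2 kcal/mol apart, inside the margin.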